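In the reaction `C1C[C:2](=[O+:8][O-:3])C1.N#CC(C#N)[SH:1]>>N#CC(C#N)[S:1][C:2]1([O:8][OH:3])CCC1`, a four-membered carbon ring contains the reacting carbon C2 of one molecule, and two cyano groups sit on the carbon next to the reacting sulfur S1 of the other. The step drawn here, read from left to right, is an addition of the S-H bond of a single thiol molecule across a carbonyl oxide, computed in the gas phase. The left side holds two separate molecules. In the carbonyl oxide `[O-:3][O+:8]=[C:2]1CCC1`, the ring carbon C2 carries a double bond to O8; O8 bears a formal positive charge and is bonded in turn to the terminal O3, which bears a formal negative charge. The thiol `N#CC([SH:1])C#N` carries H1 on S1. The right side holds the single molecule `N#CC(C#N)[S:1][C:2]1([O:8][OH:3])CCC1`. Two bonds are new on the product side and one is gone. The new bond C2-S1 joins the two molecules, and S1 becomes a thioether sulfur. S1-H1 breaks, and H1 now stands on the terminal oxygen, where the new bond O3-H1 forms. C2-O8 drops to a single bond. The two formal charges of the left side are absent on the right side, where O3 and H1 make up the end of a hydroperoxy group attached through O8 to C2. The ring carbon C2 bears both sulfur and oxygen in the product. The class is one in which two molecules become one; the level is B3LYP-D3(BJ)/def2-SVP in the gas phase, for geometries and harmonic frequencies too; both reaction energies are differences between the separate, relaxed molecules of the two sides, product side less reactant side; free energies are for ideal gases at 298.15 K, each species at 1 atm; the entropy term of a correction is minus that temperature times the change of entropy, so a loss of entropy gives it a plus sign. This step has an electronic reaction energy of -51.8 kcal/mol; in free energy it stands at -33.5 kcal/mol: a correction of +18.3 kcal/mol. The entropy term, taken alone, is +14.2 kcal/mol: joining two molecules into one turns translation and rotation into vibration; the remaining +4.1 kcal/mol of the correction comes from zero-point energy and thermal enthalpy. Over all 30,148 computed steps in which two molecules become one, whatever their class, none larger than 28 non-hydrogen atoms, +18.1 kcal/mol is the median correction, and from +16.0 kcal/mol to +19.8 kcal/mol lie four in five; a step of an unknown class can go by the rule by the count of molecules: add 18.1 kcal/mol to its electronic reaction energy, with a margin of 2.1 kcal/mol. That margin comes from the classes counted, most of them cycloadditions, and does not hold for every class: many steps that join two molecules add only about 15 kcal/mol. Within the class, over 92 counted steps, the correction has its median at +17.8 kcal/mol; +17.0 kcal/mol to +19.1 kcal/mol holds four of five; this step's own correction lies inside that range. The class's own rule puts the reaction energy in free energy of a further step of the class at its electronic reaction energy plus 17.8 kcal/mol, margin 1.3 kcal/mol, and at least four in five of the counted corrections lie that near the median; what the margin covers is the correction's spread, not the error of a reaction energy. On this step, by the count of molecules alone, -51.8 kcal/mol plus 18.1 kcal/mol gives -33.7 kcal/mol, which lies 0.2 kcal/mol from the computed -33.5 kcal/mol: inside the count's margin of 2.1 kcal/mol. With the class's median instead, -51.8 kcal/mol plus 17.8 kcal/mol makes -34.0 kcal/mol, 0.5 kcal/mol away from the computed -33.5 kcal/mol, inside the class's margin of 1.3 kcal/mol; on this step the rule by the count of molecules is the closer of the two.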